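The bonds to make in `C[C:6](C)=[C:2]=O.C[C:4](C)=[C:3]=O>>C[C:6]1(C)[C:2](=O)[C:4](C)(C)[C:3]1=O` are C6-C3 and C2-C4, and none breaks outright, though C6-C2 and C4-C3 each drop to a single bond. As drawn, from left to right, this step is a [2+2] cycloaddition of two ketenes to a cyclobutane-1,3-dione. Both reactants are the same molecule, dimethylketene, `CC(C)=C=O`, and the labels tell the two copies apart. One copy carries C6 and C2, the other carries C4 and C3. C6 and C4 are the carbons bearing two methyl groups each, with no hydrogen on either. C2 and C3 are the carbons double-bonded to oxygen, and each is also double-bonded to its own dimethyl carbon in the reactants. Each new bond joins the dimethyl carbon of one copy to the oxygen-bearing carbon of the other: C6 takes C3, and C4 takes C2. The product has a four-membered ring of carbons alone. In it, C2 and C3 are ketone carbons standing across the ring from each other, and C6 and C4 stand across it too, each with two ring neighbours and two methyl groups. Every barrier is taken from the separated molecules; one level serves throughout, B3LYP-D3(BJ)/def2-SVP, and the energies are electronic; the geometries are those optimised in the gas phase, and a solvent model enters by single-point energies on them. This step's barrier stands at 14.9 kcal/mol in the gas phase and at 9.7 kcal/mol in a conductor-like polarizable continuum model of acetonitrile; the shift with the change of medium is -5.2 kcal/mol. Taking the 45 counted steps of the class together, the shift of the barrier has -4.7 kcal/mol as its median and -6.5 kcal/mol to -3.3 kcal/mol as the span of eight in ten; this step belongs to those counted and lies within that span. As for a further step of this class, the barrier in the gas phase less 4.7 kcal/mol serves as the estimate of the one in the conductor-like model of acetonitrile, in most cases within 1.8 kcal/mol, the farthest that the span runs from its median; the margin tells how well the one medium's barrier can stand in for the other's, nothing on the continuum model's accuracy. This step's barrier by the rule is 14.9 kcal/mol less 4.7 kcal/mol, which is 10.2 kcal/mol; in the conductor-like model of acetonitrile the calculation finds 9.7 kcal/mol, a distance of 0.5 kcal/mol, inside the margin; the barrier in the gas phase, left as it is, lies 5.2 kcal/mol from the value computed in the conductor-like model of acetonitrile.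

How often such an estimate holds was counted on some computed cases of the class; for further cases it may hold less often.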